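`CC(C)(C)[N:9]=[N+:7]=[N-:2].C[C:3]#[C:8]Br>>CC(C)(C)[n:9]1[n:7][n:2][c:3](C)[c:8]1Br`

`O=[N+]([O-])c1cccc([N:9]=[N+:7]=[N-:2])c1.C[C:3]#[C:8]Br>>C[c:3]1[n:2][n:7][n:9](-c2cccc([N+](=O)[O-])c2)[c:8]1Br`

Read from left to right, both reactions drawn here are of one class: each is a 1,3-dipolar cycloaddition of an azide to an alkyne.

The single change between the two structures is the group on N9 of the azide: the tert-butyl member has a tert-butyl group there, and the 3-nitrophenyl member has a benzene ring bearing a nitro group. In the tert-butyl member, N9 is bonded to a carbon that carries three methyl groups. In the 3-nitrophenyl member, N9 is bonded to a ring carbon, and one ring carbon lies between that atom and the carbon bearing the nitro group. The rest of each azide is alike: a chain of three nitrogens, N9, N7 and N2, with a formal positive charge on N7 and a formal negative charge on N2. The partner is the same in both reactions, a three-carbon alkyne with a methyl group on C3 and a bromine on C8. Two new bonds form in each reaction, N9-C8 and N2-C3, and no bond breaks. C8-C3 is a triple bond in the alkyne and a ring bond in each product. The changed group is attached directly to N9, an atom that gains a bond, and the nitro group stands further off, out on the ring. Each product is a triazole, a ring of five atoms running N9, N7, N2, C3, C8, with the group of each member still on N9, next to the bromine-bearing C8.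

Both members' barriers are counted from the separated molecules; the geometries come from B3LYP-D3(BJ)/def2-SVP for both kinds of energy, the harmonic frequencies from the same level; no lower barrier is named where the two lie within 1.0 kcal/mol; the level and the medium stay the same throughout: B3LYP-D3(BJ)/def2-SVP, in the gas phase; a free energy here means 298.15 K and an ideal gas at 1 atm for every molecule; two freely moving molecules have become one body at the saddle point, which trades translation and rotation for vibration, and the free energy counts this trade where the electronic energy does not. In electronic energy the calculation gives 16.3 kcal/mol for the tert-butyl member and 15.3 kcal/mol for the 3-nitrophenyl member; at 1.0 kcal/mol apart the two are too close to call. For the tert-butyl member the barrier in free energy is 28.5 kcal/mol, for the 3-nitrophenyl member it is 27.0 kcal/mol; between the two lies a gap of 1.5 kcal/mol, the 3-nitrophenyl member being the lower. The tert-butyl member's barrier moves by +12.2 kcal/mol from electronic energy to free energy, the 3-nitrophenyl member's by +11.7 kcal/mol; the gap, the 3-nitrophenyl member's barrier less the tert-butyl member's, goes from -1.0 kcal/mol to -1.5 kcal/mol: a move of 0.5 kcal/mol. With 420 pairs of 327 reactions of this class counted, 12.5 kcal/mol is the median size of a barrier's move and 0.5 kcal/mol that of a gap's; eight of ten gaps move by 1.0 kcal/mol or less; 226 of the pairs have a gap that is called in electronic energy: in free energy the order is kept in 165 of these, turned round in 3 and too close to call in 58; this pair is among those counted. Where a further pair of the class comes in, carry the gap over from electronic energy to free energy unchanged and allow 1.0 kcal/mol, which covers eight cases of ten; the barriers themselves move at least twice as far: 12.5 kcal/mol in the median against 0.5 kcal/mol; what is counted is how the change of the kind of energy carries through a pair, not the error of the harmonic treatment. This pair's own move of the gap, 0.5 kcal/mol, lies within the 1.0 kcal/mol of eight in ten; in electronic energy the two are too close to call; in free energy the 3-nitrophenyl member has the lower barrier.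

How often such an estimate holds was counted on some computed cases of the class; for further cases it may hold less often.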